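`CC(=O)[N-:1]/[N+:8](C)=[N:4]/C.C[C:5]#[C:3]C(F)(F)F`

Which bonds have to be made, and which have to be broken? Keep N4-C3 and N1-C5 in view as you read the reaction: `CC(=O)[N-:1]/[N+:8](C)=[N:4]/C.C[C:5]#[C:3]C(F)(F)F>>CC(=O)[N:1]1[N:8](C)[N:4](C)[C:3](C(F)(F)F)=[C:5]1C`. As drawn, from left to right, this step is a 1,3-dipolar cycloaddition of an azimine to an alkyne.

Take the left side, and start with the azimine, `C/[N:4]=[N+:8](\C)[N-:1]C(C)=O`. It holds a chain of three nitrogens. N1 at one end carries the formal negative charge and an acetyl group, N8 in the middle carries the formal positive charge and a methyl group, and N4 at the other end carries a methyl group and is double-bonded to N8. Its partner is the alkyne `C[C:5]#[C:3]C(F)(F)F`, an open chain with one triple bond, C3-C5. C3 bears a trifluoromethyl group, and C5 bears a methyl group.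

What stands on the right? You find one neutral molecule, `CC(=O)[N:1]1[C:5](C)=[C:3](C(F)(F)F)[N:4](C)[N:8]1C`, with a ring of five atoms: three nitrogens and two carbons, in the order N1, N8, N4, C3, C5. Which end of the nitrogen chain meets which alkyne carbon? N4 forms the new bond N4-C3 to the carbon with the trifluoromethyl group, and N1 forms the new bond N1-C5 to the carbon with the methyl group. Those two bonds close the ring. And what is broken? Nothing breaks in the drawing: N4-N8 drops to a single bond, and C3-C5 stands as a double bond on the product side. The formal charges on N1 and N8 are gone.

By reaction energy is meant the difference between the separate, relaxed molecules of the two sides; the geometries come from B3LYP-D3(BJ)/def2-SVP and stay the same at both levels; all energies are electronic energies in the gas phase. This step's reaction energy reads -64.6 kcal/mol at M06-2X/def2-TZVP and -67.6 kcal/mol at ωB97M-V/def2-TZVP: a shift of -3.0 kcal/mol. In this class, with 413 steps counted, the median shift is -2.8 kcal/mol and eight of ten fall between -3.7 kcal/mol and -1.8 kcal/mol; this step, one of those counted, lies inside that span. On a further step of the class, take 2.8 kcal/mol off the value at M06-2X/def2-TZVP, and the result estimates that step's reaction energy at ωB97M-V/def2-TZVP, usually to within 1.0 kcal/mol, as far as that span reaches from the median; the margin tells how well the one level can stand in for the other in this class, not how accurate either is. Worked on this step, -64.6 kcal/mol less 2.8 kcal/mol makes -67.4 kcal/mol, against -67.6 kcal/mol at ωB97M-V/def2-TZVP; the two values lie 0.2 kcal/mol apart, inside the margin.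

How often such an estimate holds was counted on some computed cases of the class; for further cases it may hold less often.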